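`CC(=O)/[CH:4]=[N+:3](\C)[CH2-:7].CO/[CH:9]=[CH:2]/C`

An acetyl group sits on C4 and a methyl group on N3 in the dipole of `CC(=O)/[CH:4]=[N+:3](\C)[CH2-:7].CO/[CH:9]=[CH:2]/C>>CO[C@@H:9]1[CH2:7][N:3](C)[C@@H:4](C(C)=O)[C@H:2]1C`, and the alkene partner carries a methoxy group on C9 and a methyl group on C2. As drawn, from left to right, this step is a 1,3-dipolar cycloaddition of an azomethine ylide to an alkene. In the ylide `[CH2-:7]/[N+:3](C)=[CH:4]/C(C)=O`, N3 bears a formal positive charge and a double bond to C4, which also holds one hydrogen; C7 is a methylene end with a formal negative charge, singly bonded to N3. The alkene `C/[CH:2]=[CH:9]/OC` joins C9 and C2 by a double bond, and each of these two carbons holds one hydrogen. Two bonds form, C4-C2 and C7-C9, and C2-C9 and N3-C4 each drop to a single bond. The new five-membered ring of `CO[C@@H:9]1[CH2:7][N:3](C)[C@@H:4](C(C)=O)[C@H:2]1C` runs through N3, C4, C2, C9 and C7 and carries no formal charge; its three substituted carbons each bear one hydrogen, and N3 is now an uncharged amine nitrogen. The saddle point of the step has the endo shape, with the methyl group on the alkene as reference group, and the s-cis shape at the carbonyl group on C4. Measured from the separated molecules, the two barriers share one level, B3LYP-D3(BJ)/def2-SVP in the gas phase, which also gave geometries and harmonic frequencies; in this class two molecules meet at the saddle point. A barrier with zero-point energy is the electronic barrier plus the change in the energy that vibrations retain at absolute zero. A correction of +0.9 kcal/mol leads from this step's barrier of 5.1 kcal/mol in electronic energy to 6.0 kcal/mol with zero-point energy. In the 170 steps counted for this class the median correction is +1.5 kcal/mol, four in five from +1.1 kcal/mol to +1.9 kcal/mol; this step's correction lies under that range. The electronic barrier of a further step, raised by 1.5 kcal/mol, estimates the barrier with zero-point energy; the margin, 0.4 kcal/mol, was enough for at least four in five counted steps. On this step the rule predicts 6.6 kcal/mol, the calculation finds 6.0 kcal/mol, 0.6 kcal/mol away, outside the margin.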